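Two structures, one arrow: `C[C:5][Cl:8].COC[SiH:1](C)C>>COC[Si:1](C)(C)[C@@H:5](C)[Cl:8]`. The forecaster thought at once that C5 should hold an empty orbital. The step drawn here, read from left to right, is an insertion of a singlet carbene into the Si-H bond of a hydrosilane. Partner A is `C[C:5][Cl:8]`, which bears C5 and Cl8, and partner B is `COC[SiH:1](C)C`, which bears Si1 and H1.

I read the drawing. C5 carries a methyl group and Cl8. Si1 carries two methyl groups, a methoxymethyl group and H1. Two bonds form, C5-Si1 and C5-H1. One breaks, Si1-H1. So H1 ends on C5, and Si1 ends on C5 as well.

Now I follow the forecaster step by step. The forecaster pictured a three-center arrangement. It reasoned that the empty orbital at C5 would attack a hydride-like H1. It reasoned that H1 would begin to migrate to carbon, and that the lone pair on C5 would then swing in toward Si1. The forecaster expected the chlorine to temper the carbene and so raise the barrier somewhat. It judged that the hydridic silane should work the other way. The forecaster argued that forming a strong silicon-carbon bond and a carbon-hydrogen bond at the cost of one weak silicon-hydrogen bond should release much energy. The forecaster concluded that the transition state should be early. It expected Si1-H1 to stretch only slightly at that point. It expected C5-Si1 to stay long, since the carbon-silicon bond should form mostly after the hydrogen transfer had begun.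

That is the forecast. I commit to an order of questions now: the energies, the lengths, then the bond orders.

Barriers are counted from the complex of the two partners; unless something else is named they are given in electronic energy, in the gas phase, at ωB97M-V/def2-TZVP//B3LYP-D3(BJ)/def2-SVP. For the whole step the calculation has a reaction energy of -86.8 kcal/mol in electronic energy between the minima at the two ends of the path at ωB97M-V/def2-TZVP//B3LYP-D3(BJ)/def2-SVP in the gas phase. Now the climb itself. It comes to a 1.9 kcal/mol barrier in electronic energy above the complex of the two partners at ωB97M-V/def2-TZVP//B3LYP-D3(BJ)/def2-SVP in the gas phase. The blind forecast of 4.0 kcal/mol for the barrier in electronic energy above the complex of the two partners at ωB97M-V/def2-TZVP//B3LYP-D3(BJ)/def2-SVP in the gas phase lies 2.1 kcal/mol over the calculated value.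

Next I go to the saddle point. It has a single imaginary frequency of 112i cm-1. I take the carbon-silicon contact. I start from the finished bond, with C5-Si1 measuring 1.91 Å at the product end of the path. I turn back and read C5-Si1 measuring 2.69 Å at the transition state. The forecast of 2.60 Å for C5-Si1 is 0.09 Å shorter than the calculated value and counts as a hit.

The bond that breaks is next. I begin with Si1-H1 measuring 1.49 Å at the reactant end of the path. Then I read Si1-H1 measuring 1.51 Å at the transition state. The forecast of 1.65 Å for Si1-H1 is 0.14 Å longer than the calculated value.

The third bond remains, the one from carbon to the migrating hydrogen. I read C5-H1 measuring 1.99 Å, and then C5-H1 measuring 1.10 Å at the product end of the path.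

What does the bending of the two partners cost? The electronic distortion energy of partner B at B3LYP-D3(BJ)/def2-SVP in the gas phase, 2.4 kcal/mol, is larger than that of partner A, 0.4 kcal/mol. Against that I set an electronic interaction energy of -9.0 kcal/mol between the two distorted partners at the transition state at B3LYP-D3(BJ)/def2-SVP in the gas phase.

I want bond orders now. Bond orders are Wiberg bond orders in the IAO basis and charges are IAO charges, at B3LYP-D3(BJ)/def2-SVP. I take the two new contacts on C5. The bond order of C5-Si1 at the transition state, 0.16, and that of C5-H1, 0.14, are about the same. The bond that breaks still has a bond order of 0.78 for Si1-H1 at the transition state. I put each bond on its own scale. C5-Si1 has covered 19% of the way to its product bond order. Si1-H1 and C5-H1 are about equally far along at the transition state. On average the three forming and breaking bonds stand at 16% of their change in bond order at the transition state. Where on the path does the saddle point lie? The blind forecast that the transition state would be early holds: this is an early transition state.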